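`[H]/N=[C:8](/C)[C:9](=C)/[C:3](N)=[N:6]/C`

Four atoms make up the ring in which everything happens at the saddle point: C8, C9, C3 and N6. What has to be known about them? Begin with the reactant, `[H]/N=[C:8](/C)[C:9](=C)/[C:3](N)=[N:6]/C`. Here C9 is the central carbon: it carries a terminal methylene group, it is bonded to the imine carbon C8, and it is bonded to the amidine carbon C3. C3 in turn bears an amino group and is doubly bonded to N6, which carries a methyl group. Now the product, `[H]/N=[C:8](/C)[N:6](C)[C:3](N)=[C:9]=C`. The imine carbon has moved from carbon to nitrogen. C8-N6 forms and C9-C8 breaks. C3-N6 drops to a single bond, and C3-C9 rises to a double bond, so that C9 ends as the middle atom of two cumulated double bonds. The migrating group keeps its own methyl group and its own imine nitrogen throughout.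

That much the drawings tell. They tell nothing about the cost. How high is the saddle point above the reactant, and where does the product lie? Before any number, the convention: barriers are counted from the minimum at the reactant end of the path; unless something else is named they are given in electronic energy, in the gas phase, at B3LYP-D3(BJ)/def2-SVP. The saddle point and the minima on both sides were optimised at B3LYP-D3(BJ)/def2-SVP. For the climb, the calculation gives a 55.1 kcal/mol barrier in electronic energy above the minimum at the reactant end of the path at B3LYP-D3(BJ)/def2-SVP in the gas phase. For the balance of the step, it gives a reaction energy in electronic energy between the minima at the two ends of the path at B3LYP-D3(BJ)/def2-SVP in the gas phase that comes to 20.2 kcal/mol.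

A sceptic asks at once how these values move when the level changes. Take the next level by name. According to the calculation, going from B3LYP-D3(BJ)/def2-SVP to M06-2X/def2-TZVP//B3LYP-D3(BJ)/def2-SVP, in electronic energy in the gas phase, raises the barrier, counted from the minimum at the reactant end of the path, by 3.3 kcal/mol. The result there is a 58.4 kcal/mol barrier in electronic energy above the minimum at the reactant end of the path at M06-2X/def2-TZVP//B3LYP-D3(BJ)/def2-SVP in the gas phase. And the product end? The calculation gives a reaction energy in electronic energy between the minima at the two ends of the path at M06-2X/def2-TZVP//B3LYP-D3(BJ)/def2-SVP in the gas phase that comes to 20.0 kcal/mol.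

One more level remains to be asked. Does it move the barrier the same way? The calculation finds that going from B3LYP-D3(BJ)/def2-SVP to ωB97M-V/def2-TZVP//B3LYP-D3(BJ)/def2-SVP, in electronic energy in the gas phase, raises the barrier, counted from the minimum at the reactant end of the path, by 3.3 kcal/mol. The climb then stands as a 58.4 kcal/mol barrier in electronic energy above the minimum at the reactant end of the path at ωB97M-V/def2-TZVP//B3LYP-D3(BJ)/def2-SVP in the gas phase. What of the product end here? The calculation gives a reaction energy in electronic energy between the minima at the two ends of the path at ωB97M-V/def2-TZVP//B3LYP-D3(BJ)/def2-SVP in the gas phase that comes to 21.7 kcal/mol.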